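Question: for the ring closure `C=C1C[CH:1]=[N:4][N:8]=[CH:9]1>>C=C1C[CH-:1][N+:4]2=[N:8][C@@H:9]12`, how does the barrier respond when the level of theory is changed while the structures are kept?

Answer. One bond has to be made: C9-N4 forms. No bond breaks. Three bonds change their order as drawn: C1-N4 drops to a single bond, C9-N8 drops to a single bond, and N4-N8 rises to a double bond. The starting molecule `C=C1[CH:9]=[N:8][N:4]=[CH:1]C1` is a six-membered ring that holds two adjacent nitrogen atoms, N4 and N8, each doubly bonded to a ring carbon, and it carries a methylene group outside the ring. C9 is already bonded to N8, and N8 is bonded to N4, so the new bond closes a small ring of C9, N8 and N4 inside the old one. In the product `C=C1C[CH-:1][N+:4]2=[N:8][C@@H:9]12` the drawn formal charges are a negative one on C1 and a positive one on N4. At the saddle point the reacting atoms form a ring of three atoms.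

The saddle point and the minima on both sides were optimised at a single level, and every other level is a single point on those structures. As convention for all energies, the level is B3LYP-D3(BJ)/def2-SVP in the gas phase and the energies are given in electronic energy, unless something else is named; a barrier is counted from the minimum at the reactant end of the path.

What is open? By how much does the barrier move at each of the other three levels? And how high is it at each of them?

The shifts come before the barriers, one level after another. Without the dispersion term, going from B3LYP-D3(BJ)/def2-SVP to B3LYP/def2-SVP//B3LYP-D3(BJ)/def2-SVP, in electronic energy in the gas phase, moves the barrier, counted from the minimum at the reactant end of the path, by 0.6 kcal/mol, which counts as about the same. For the next level, going from B3LYP-D3(BJ)/def2-SVP to M06-2X/def2-TZVP//B3LYP-D3(BJ)/def2-SVP, in electronic energy in the gas phase, moves the barrier, counted from the minimum at the reactant end of the path, by 0.3 kcal/mol, which counts as about the same. For the third, going from B3LYP-D3(BJ)/def2-SVP to ωB97M-V/def2-TZVP//B3LYP-D3(BJ)/def2-SVP, in electronic energy in the gas phase, moves the barrier, counted from the minimum at the reactant end of the path, by 0.6 kcal/mol, which counts as about the same.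

Now the barriers themselves, in the same order of levels: keeping the structures of the saddle point and of the minima on both sides as B3LYP-D3(BJ)/def2-SVP gave them, the barrier in electronic energy above the minimum at the reactant end of the path in the gas phase is 73.9 kcal/mol at B3LYP-D3(BJ)/def2-SVP, 73.3 kcal/mol at B3LYP/def2-SVP, 73.5 kcal/mol at M06-2X/def2-TZVP and 74.5 kcal/mol at ωB97M-V/def2-TZVP.

The reaction energies belong to a separate paragraph. The geometry's own level yields a 69.6 kcal/mol reaction energy in electronic energy between the minima at the two ends of the path at B3LYP-D3(BJ)/def2-SVP in the gas phase. Next stands a 68.9 kcal/mol reaction energy in electronic energy between the minima at the two ends of the path at B3LYP/def2-SVP//B3LYP-D3(BJ)/def2-SVP in the gas phase. The single points then give a 68.7 kcal/mol reaction energy in electronic energy between the minima at the two ends of the path at M06-2X/def2-TZVP//B3LYP-D3(BJ)/def2-SVP in the gas phase and a 70.6 kcal/mol reaction energy in electronic energy between the minima at the two ends of the path at ωB97M-V/def2-TZVP//B3LYP-D3(BJ)/def2-SVP in the gas phase.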